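The reaction as drawn is `C[CH2:1][OH:8].C[C:5](c1ncco1)=[O:7]>>C[CH:1]=[O:8].C[C@H:5](c1ncco1)[OH:7]`. In the alcohol, C1 bears a methyl group, O8 and H1, and O8 bears H8. In the ketone, C5 bears a methyl group and an oxazole ring and is doubly bonded to O7. Two bonds form, H1-C5 and H8-O7, and two break, H1-C1 and O8-H8; C1-O8 rises to a double bond and C5-O7 drops to a single bond.

The step drawn here, read from left to right, is an uncatalysed transfer of two hydrogens from an alcohol to a carbonyl group.

The forecaster pictured H1 moving as a hydride and H8 as a proton within one cyclic arrangement. It expected a slow transfer, because no metal or acid would assist. It reasoned that the oxazole ring would make C5 a readier hydride acceptor than a plain alkyl ketone, and that the methyl group on C1 would be a weak donor. It expected these effects to ease the transfer somewhat and to leave it slow. The forecaster reasoned that forming an aldehyde would cost more than reducing a ketone would return. It expected conjugation with the ring to stabilise the ketone, and it thought the pull of the ring would offset part of that. The forecaster concluded that the step would run uphill.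

The setting, unless another is named: electronic energy, ωB97M-V/def2-TZVP//B3LYP-D3(BJ)/def2-SVP, the gas phase, with a barrier measured from the separated molecules.

The calculation finds a barrier that comes to 30.5 kcal/mol above the separated molecules, in electronic energy at ωB97M-V/def2-TZVP//B3LYP-D3(BJ)/def2-SVP in the gas phase. The blind forecast of 36.0 kcal/mol for the barrier in electronic energy above the separated molecules at ωB97M-V/def2-TZVP//B3LYP-D3(BJ)/def2-SVP in the gas phase came out 5.5 kcal/mol too high.

The vibrations enter in stages. With the zero-point term the saddle point stands at a barrier that comes to 27.3 kcal/mol above the separated molecules, in electronic energy with zero-point energy at ωB97M-V/def2-TZVP//B3LYP-D3(BJ)/def2-SVP in the gas phase. Enthalpy brings a barrier that comes to 26.5 kcal/mol above the separated molecules, in enthalpy at ωB97M-V/def2-TZVP//B3LYP-D3(BJ)/def2-SVP in the gas phase. Free energy brings a barrier that comes to 39.4 kcal/mol above the separated molecules, in free energy (harmonic, 1 atm) at ωB97M-V/def2-TZVP//B3LYP-D3(BJ)/def2-SVP in the gas phase.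

The treatment of low modes after Grimme places the entropy of each vibration between that of a harmonic oscillator and that of a free rotor, closer to the rotor the softer the vibration, and it leaves zero-point energy and enthalpy harmonic. Treated that way, the saddle point stands at a barrier that comes to 40.2 kcal/mol above the separated molecules, in free energy (low modes after Grimme, 1 atm) at ωB97M-V/def2-TZVP//B3LYP-D3(BJ)/def2-SVP in the gas phase.

The standard state is the remaining choice. The harmonic treatment then gives a barrier that comes to 37.5 kcal/mol above the separated molecules, in free energy (harmonic, 1 M) at ωB97M-V/def2-TZVP//B3LYP-D3(BJ)/def2-SVP in the gas phase. The low-mode treatment gives a barrier that comes to 38.3 kcal/mol above the separated molecules, in free energy (low modes after Grimme, 1 M) at ωB97M-V/def2-TZVP//B3LYP-D3(BJ)/def2-SVP in the gas phase.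

The count can also start from the complex that the two molecules form. From that zero the calculation reaches a barrier that comes to 36.8 kcal/mol above the complex of the two partners, in electronic energy at ωB97M-V/def2-TZVP//B3LYP-D3(BJ)/def2-SVP in the gas phase. The low-mode treatment there gives a barrier that comes to 34.2 kcal/mol above the complex of the two partners, in free energy (low modes after Grimme, 1 atm) at ωB97M-V/def2-TZVP//B3LYP-D3(BJ)/def2-SVP in the gas phase.

The distance between the two zeros is a question of its own. Counted from the complex of the two partners the barrier in electronic energy at B3LYP-D3(BJ)/def2-SVP in the gas phase is 9.8 kcal/mol higher than counted from the separated molecules. The depth of the complex is no sharp number here: in a double-zeta basis close partners borrow each other's basis functions, and that lowers both the complex and the transition state by a few kcal/mol against the separated molecules.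

The step leads on to the aldehyde and the secondary alcohol. The separated molecules show a 0.2 kcal/mol reaction energy between the separate, relaxed molecules of the two sides, in electronic energy at ωB97M-V/def2-TZVP//B3LYP-D3(BJ)/def2-SVP in the gas phase. The blind forecast of 3.0 kcal/mol for the reaction energy in electronic energy between the separate, relaxed molecules of the two sides at ωB97M-V/def2-TZVP//B3LYP-D3(BJ)/def2-SVP in the gas phase came out 2.8 kcal/mol too high. The path shows a 1.3 kcal/mol reaction energy between the minima at the two ends of the path, in electronic energy at ωB97M-V/def2-TZVP//B3LYP-D3(BJ)/def2-SVP in the gas phase. The geometry level shows a 2.6 kcal/mol reaction energy between the minima at the two ends of the path, in electronic energy at B3LYP-D3(BJ)/def2-SVP in the gas phase.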